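`C/[N:4]=[N+:8](\C)[N-:7]c1ccc(Br)cc1.Cl[C:5]#[CH:1]>>C[N:4]1[N:8](C)[N:7](c2ccc(Br)cc2)[C:5](Cl)=[CH:1]1`

`C/[N:4]=[N+:8](\C)[N-:7]C(=O)C(F)(F)F.Cl[C:5]#[CH:1]>>C[N:4]1[N:8](C)[N:7](C(=O)C(F)(F)F)[C:5](Cl)=[CH:1]1`

The two reactions drawn here belong to one class: read from left to right, each is a 1,3-dipolar cycloaddition of an azimine to an alkyne.

One change between the two structures: the group on N7. The 4-bromophenyl member has a benzene ring there, bonded to N7 through one ring carbon, with bromine para to that carbon. The trifluoroacetyl member has a carbonyl carbon bonded to N7, and that carbon also carries a trifluoromethyl group.

Everything else is shared. The azimine is a chain of three nitrogens, N4, N8 and N7. N4 carries a methyl group and is double-bonded to N8. N8 carries the second methyl group and the formal positive charge, and is single-bonded to N7, which has the formal negative charge. The alkyne is the same molecule in both reactions: C5 carries chlorine, C1 carries hydrogen, and a triple bond joins them.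

Same bond changes in both members. N4-C1 forms and N7-C5 forms, so the chain ends close onto the two alkyne carbons. The drawing has no bond that breaks. N4-N8 drops to a single bond, and C1-C5 drops to a double bond.

The changed group therefore sits directly on a reacting atom: N7 is an end of the azimine chain and takes on a new bond to C5.

Each product is a neutral five-membered ring of N4, N8, N7, C5 and C1. Methyl groups stay on N4 and N8, the varied group stays on N7, chlorine stays on C5, and hydrogen stays on C1.

Two barriers that lie 1.0 kcal/mol or less apart count as too close to call; the kind of energy and the level stay the same throughout: electronic energy, at B3LYP-D3(BJ)/def2-SVP; the two barriers have one kind of zero: the separated molecules; one set of geometries, from the gas phase, serves both media.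

In the gas phase, the 4-bromophenyl member has a barrier of 11.8 kcal/mol and the trifluoroacetyl member one of 8.3 kcal/mol: the trifluoroacetyl member has the lower one, by 3.5 kcal/mol.

The 4-bromophenyl member's barrier stands at 12.7 kcal/mol and the trifluoroacetyl member's at 10.6 kcal/mol in a conductor-like polarizable continuum model of toluene, a gap of 2.1 kcal/mol with the trifluoroacetyl member as the lower.

Between the gas phase and the conductor-like model of toluene the two barriers move by +0.9 kcal/mol (the 4-bromophenyl member) and +2.3 kcal/mol (the trifluoroacetyl member); the trifluoroacetyl member's barrier less the 4-bromophenyl member's makes a gap of -3.5 kcal/mol before the change and of -2.1 kcal/mol after, a move of 1.4 kcal/mol.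

Taking the counted pairs of the class together, 532 pairs of 359 reactions, barriers move by 2.0 kcal/mol in the median, gaps by 0.6 kcal/mol, each taken without its sign; in eight of ten pairs the gap moves by 1.2 kcal/mol at most; among the 355 pairs with a called gap in the gas phase the order is the same in the conductor-like model of toluene for 325, the other way round for 2 and too close to call for 28; this pair is among those counted.

Turning to a further pair of the class, the gap in the conductor-like model of toluene is estimated as the gap in the gas phase, plus or minus 1.2 kcal/mol in eight cases of ten; against a gap's 0.6 kcal/mol, a barrier's own median move is 2.0 kcal/mol: twice as much or more; what is counted is how the change of medium carries through a pair, not the error of the continuum model.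

This pair's own move of the gap, 1.4 kcal/mol, lies beyond the 1.2 kcal/mol of eight in ten; and the order stands: the lower barrier is the trifluoroacetyl member's in the gas phase and in the conductor-like model of toluene.

How often such an estimate holds was counted on some computed cases of the class; for further cases it may hold less often.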